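`c1ccc([CH2:2]/[CH:1]=[CH:4]\[CH:6]=[CH2:3])cc1>>c1ccc(/[CH:2]=[CH:1]/[CH:4]=[CH:6]\[CH3:3])cc1`

`CO[CH2:2]/[CH:1]=[CH:4]\[CH:6]=[CH2:3]>>CO/[CH:2]=[CH:1]/[CH:4]=[CH:6]\[CH3:3]`

One class holds both reactions shown: taken from left to right as drawn, either one is a [1,5]-sigmatropic hydrogen shift.

The same five-carbon chain, with C2, C1, C4, C6 and C3 in that sequence, stands in the phenyl member and in the methoxy member, and the same bonds differ between the two sides of each reaction. On the left-hand side the chain is a diene with a methylene end at C3 and a saturated carbon at C2. On the right-hand side stands another diene, with a methyl end at C3 and an alkene carbon at C2. H2-C3 is a new bond on the right-hand side, and H2-C2 is lost. C2-C1 and C4-C6 are drawn as single bonds on the left-hand side and as double bonds on the right-hand side; C1-C4 and C6-C3 are drawn as double bonds on the left-hand side and as single bonds on the right-hand side. The one group changed from member to member is the group on C2: a phenyl ring, attached through a ring carbon, in the phenyl member, and a methoxy group, attached through its oxygen, in the methoxy member. On both sides of each reaction this group sits directly on C2, an atom whose bonds change, at the end of the chain opposite C3.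

Both reaction energies are defined alike: the difference between the reactant and the product, each at its lowest located minimum, with the left-hand side subtracted; the four numbers rest on the structures optimised in the gas phase; two reaction energies within 1.0 kcal/mol of each other are too close to call; otherwise the more negative one is named as the lower; the level B3LYP-D3(BJ)/def2-SVP and electronic energy are common to the four reaction energies. In the gas phase the reaction energy of the phenyl member is -7.4 kcal/mol and that of the methoxy member -9.4 kcal/mol: the methoxy member is lower in reaction energy by 2.0 kcal/mol. In a conductor-like polarizable continuum model of toluene the phenyl member shows a reaction energy of -7.5 kcal/mol, the methoxy member one of -9.4 kcal/mol; the two differ by 1.9 kcal/mol, with the methoxy member the lower. The difference, the methoxy member's reaction energy less the phenyl member's, is itself a reaction energy: that of a formal exchange, the methoxy member's reaction run forwards and the phenyl member's run backwards. The shifts from the gas phase to the conductor-like model of toluene are -0.1 kcal/mol (the phenyl member) and 0.0 kcal/mol (the methoxy member); the difference was -2.0 kcal/mol and becomes -1.9 kcal/mol: a change of 0.1 kcal/mol. In this class, where 146 pairs of 105 reactions are counted, the median sizes are 0.2 kcal/mol for the shift of a reaction energy and 0.2 kcal/mol for the change of a difference; in eight pairs out of ten the change stays at 0.4 kcal/mol or less; a lower member can be named in the gas phase in 81 pairs: in the conductor-like model of toluene the same member is lower in 71, the other in none, and the call is too close in 10; this pair was itself counted. For a pair of the class that was not counted, the difference in the gas phase serves as the estimate in the conductor-like model of toluene, to within 0.4 kcal/mol eight times out of ten; in 71 of the 81 ranked pairs the lower member stays the same; here the difference is no steadier than a single reaction energy, whose median shift is 0.2 kcal/mol against 0.2 kcal/mol; the counts compare one setting with the other and give no verdict on the continuum model. This pair: a change of 0.1 kcal/mol in the difference, within the 0.4 kcal/mol that covers eight pairs in ten; in the gas phase as in the conductor-like model of toluene, the lower reaction energy belongs to the methoxy member.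

How often such an estimate holds was counted on some computed cases of the class; for further cases it may hold less often.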